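`CO/[CH:6]=[CH:9]\[O:4][CH2:5]/[CH:1]=[CH:8]/C>>CO[C@H:6]([C@@H:8](C)[CH:1]=[CH2:5])[CH:9]=[O:4]`

`C/[CH:8]=[CH:1]/[CH2:5][O:4]/[CH:9]=[CH:6]\C#N>>C[C@H:8]([CH:1]=[CH2:5])[C@H:6](C#N)[CH:9]=[O:4]`

The two reactions shown share their class: either one, taken from left to right as drawn, is a Claisen-type [3,3]-sigmatropic rearrangement of an allyl vinyl or allyl aryl ether, sulfide or amine.

A single group separates the two structures: the methoxy member carries a methoxy group where the cyano member carries a cyano group. On the left-hand side of each stands an open-chain ether, in which O4 links C9 to C5. C9 is double-bonded to C6, and C5 is joined to C1, which is double-bonded to C8. The right-hand side of each is an open-chain aldehyde with a terminal alkene. The bond C6-C8 forms and O4-C5 breaks. C9-O4 rises to a double bond, as does C5-C1, while C6-C9 and C1-C8 each drops to a single bond. The changed group sits directly on C6 on both sides: on the left on an alkene carbon, on the right on a saturated carbon bonded to C8 and C9.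

Reactants and products keep their gas-phase structures, and the solvent model is applied to these in a single-point calculation; only the medium changes; the reaction energies stay electronic and at B3LYP-D3(BJ)/def2-SVP; for both members the reaction energy is taken between the reactant and the product, each at its lowest located minimum, right-hand side less left-hand side; a difference of 1.0 kcal/mol or less is too close to call; above that, the lower reaction energy is the more negative or less positive one.

In the gas phase the methoxy member shows a reaction energy of -15.4 kcal/mol, the cyano member one of -7.2 kcal/mol: a difference of 8.2 kcal/mol, and the methoxy member lies lower.

In a conductor-like polarizable continuum model of toluene the reaction energy of the methoxy member is -16.1 kcal/mol and that of the cyano member -8.0 kcal/mol; the difference comes to 8.1 kcal/mol, and the lower value belongs to the methoxy member.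

The cyano member's reaction energy less the methoxy member's equals the energy of an exchange on paper, in which the cyano member's reaction runs forwards and the methoxy member's backwards.

The methoxy member's reaction energy shifts by -0.7 kcal/mol between the gas phase and the conductor-like model of toluene; the cyano member's shifts by -0.8 kcal/mol: the difference goes from +8.2 kcal/mol to +8.1 kcal/mol, a change of 0.1 kcal/mol.

The count for this class covers 1,477 pairs built from 1,515 reactions: one reaction energy shifts by 0.6 kcal/mol and a pair's difference by 0.3 kcal/mol (median sizes); in eight pairs out of ten the difference changes by 0.6 kcal/mol at most; a lower member is named in the gas phase in 1,083 pairs; in the conductor-like model of toluene that member stays lower in 1,015, gives way in none, and the call is too close in 68; this pair is part of that count.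

If the pair is a new one of this class, the difference in the conductor-like model of toluene can be put equal to the one in the gas phase, a rule that is off by 0.6 kcal/mol or less eight times out of ten; in 1,015 of the 1,083 ranked pairs the lower member stays the same; one reaction energy alone shifts by 0.6 kcal/mol in the median, at least double the 0.3 kcal/mol of a difference; the 0.6 kcal/mol reflects how the differences scatter, not how accurate the continuum model is.

Carried over unchanged, this pair's difference would be off by 0.1 kcal/mol, within the 0.6 kcal/mol allowed; the ranking is the same both times: the methoxy member lies lower in the gas phase and in the conductor-like model of toluene.

How often such an estimate holds was counted on some computed cases of the class; for further cases it may hold less often.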